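`N#CC[C@@H:5]1[CH2:3][C@H:11]2[CH:9]=[CH:2][C@@H:10]1[CH:6]=[CH:7]2>>N#CC[CH:5]=[CH2:3].[cH:11]1[cH:9][cH:2][cH:10][cH:6][cH:7]1`

`CN(C)C(=O)[C@H:5]1[CH2:3][C@@H:11]2[CH:9]=[CH:2][C@H:10]1[CH:6]=[CH:7]2>>CN(C)C(=O)[CH:5]=[CH2:3].[cH:11]1[cH:9][cH:2][cH:10][cH:6][cH:7]1`

One class holds both reactions shown: taken from left to right as drawn, either one is a retro-Diels-Alder loss of an alkene from a bicyclooctadiene to an arene.

The single change between the two structures is the group on C5: a cyanomethyl group in the cyanomethyl member, a dimethylcarbamoyl group in the dimethylcarbamoyl member. The left-hand side of each reaction holds one bicyclic molecule, in which the bridgehead atoms C10 and C11 are linked by three bridges: the saturated bridge of C5 and C3, the unsaturated bridge of C9 and C2, and the unsaturated bridge of C6 and C7. The right-hand side holds two molecules, benzene and an alkene that carries the group. The same bonds change in both members. C11-C3 and C10-C5 break. C5-C3 rises to a double bond, and this is the double bond of the alkene. The single bonds C11-C9, C11-C7, C2-C10 and C10-C6 and the double bonds C9-C2 and C6-C7 become the ring bonds of benzene. On the left-hand side the changed group stands directly on C5, an atom whose bonds change. On the right-hand side it stands on the same atom, now an alkene carbon, with C3 as the methylene end. The cyanomethyl group is attached through its methylene carbon, the dimethylcarbamoyl group through its carbonyl carbon.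

For both members the reaction energy is taken between the separate, relaxed molecules of the two sides, right-hand side less left-hand side; the same structures, those optimised at B3LYP-D3(BJ)/def2-SVP, are used at both levels; a difference of 1.0 kcal/mol or less is too close to call; above that, the lower reaction energy is the more negative or less positive one; the four reaction energies are electronic energies, computed for the gas phase. For the reaction energy at B3LYP-D3(BJ)/def2-SVP the calculation returns -3.9 kcal/mol for the cyanomethyl member and -5.5 kcal/mol for the dimethylcarbamoyl member: the dimethylcarbamoyl member is lower in reaction energy by 1.6 kcal/mol. Taken at B3LYP-D3(BJ)/def2-TZVP, the reaction energy is -9.8 kcal/mol in the cyanomethyl member's case and -11.9 kcal/mol in the dimethylcarbamoyl member's; the difference comes to 2.1 kcal/mol, and the lower value belongs to the dimethylcarbamoyl member. Subtracting the cyanomethyl member's reaction energy from the dimethylcarbamoyl member's gives the energy of a formal exchange: the dimethylcarbamoyl member's reaction forwards, the cyanomethyl member's backwards. From B3LYP-D3(BJ)/def2-SVP to B3LYP-D3(BJ)/def2-TZVP, -5.9 kcal/mol is the shift of the cyanomethyl member's reaction energy and -6.4 kcal/mol that of the dimethylcarbamoyl member's; the difference between the two changes by 0.5 kcal/mol, from -1.6 kcal/mol to -2.1 kcal/mol. For this class the count runs over 130 pairs, which draw on 110 reactions: the median sizes are 6.1 kcal/mol for the shift of a reaction energy and 0.3 kcal/mol for the change of a difference; in eight pairs out of ten the change stays at 0.8 kcal/mol or less; 70 pairs can be ranked at B3LYP-D3(BJ)/def2-SVP, and at B3LYP-D3(BJ)/def2-TZVP the ranking is unchanged in 58, reversed in none and lost, as too close, in 12; this pair was itself counted for the class. Looking ahead to the next pair of this class, the difference at B3LYP-D3(BJ)/def2-TZVP can be put equal to the one at B3LYP-D3(BJ)/def2-SVP, a rule that is off by 0.8 kcal/mol or less eight times out of ten; in 58 of the 70 ranked pairs the lower member stays the same; a difference changes by 0.3 kcal/mol in the median, a reaction energy on its own shifts by 6.1 kcal/mol: at least twice as much; whether either level is right in itself, these counts do not say. Carried over unchanged, this pair's difference would be off by 0.5 kcal/mol, within the 0.8 kcal/mol allowed; the ranking is the same both times: the dimethylcarbamoyl member lies lower at B3LYP-D3(BJ)/def2-SVP and at B3LYP-D3(BJ)/def2-TZVP.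

How often such an estimate holds was counted on some computed cases of the class; for further cases it may hold less often.

With the geometries unchanged, a better level, ωB97M-V/def2-TZVP, gives reaction energies of +0.6 kcal/mol for the cyanomethyl member and -0.3 kcal/mol for the dimethylcarbamoyl member. By those values the two reaction energies are too close to rank.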